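`C=CC[N+:3](=[CH2:6])[O-:9].C/[CH:4]=[CH:5]/CO`

What has to be known before any barrier is quoted? To begin with, where the bonds change. At the saddle point the reacting atoms N3, C6, C5, C4 and O9 form a ring of five atoms, and its shape is exo. The whole step is `C=CC[N+:3](=[CH2:6])[O-:9].C/[CH:4]=[CH:5]/CO>>C=CC[N:3]1[CH2:6][C@@H:5](CO)[C@H:4](C)[O:9]1`.

What can be read off the drawn structures? In `C=CC[N+:3](=[CH2:6])[O-:9]` the positively charged N3 carries an allyl group, a double bond to the methylene carbon C6 and a single bond to the negatively charged O9. In `C/[CH:4]=[CH:5]/CO` C4 bears a methyl group and C5 a hydroxymethyl group. Two bonds form: C6-C5 is a new bond, and O9-C4 is a new bond. C6-N3 drops to a single bond, and C5-C4 drops to a single bond. The product `C=CC[N:3]1[CH2:6][C@@H:5](CO)[C@H:4](C)[O:9]1` is a saturated ring without formal charges, and the allyl group on N3 remains as it was.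

How high does the saddle point lie, and how much does that number depend on the level that is asked? A second question comes with it: which structures are being compared? The saddle point and the minima on both sides were optimised once only; every other level is a single point on those same structures. The convention comes next: the level is B3LYP-D3(BJ)/def2-SVP in the gas phase and the energies are given in electronic energy, unless something else is named; a barrier is counted from the separated molecules.

What do the three levels say of the height? In the calculation, with the saddle point and the minima on both sides kept as optimised at B3LYP-D3(BJ)/def2-SVP, the barrier in electronic energy above the separated molecules in the gas phase comes to 4.6 kcal/mol at B3LYP-D3(BJ)/def2-SVP, 7.0 kcal/mol at ωB97X-D/def2-SVP and 13.2 kcal/mol at ωB97X-D/def2-TZVP.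

What of the energy of the step as a whole? The geometry's own level finds a reaction energy in electronic energy between the separate, relaxed molecules of the two sides at B3LYP-D3(BJ)/def2-SVP in the gas phase that comes to -36.4 kcal/mol. With the other functional and the same basis set there is a reaction energy in electronic energy between the separate, relaxed molecules of the two sides at ωB97X-D/def2-SVP//B3LYP-D3(BJ)/def2-SVP in the gas phase that comes to -42.8 kcal/mol. With the other basis set in turn, the result is a reaction energy in electronic energy between the separate, relaxed molecules of the two sides at ωB97X-D/def2-TZVP//B3LYP-D3(BJ)/def2-SVP in the gas phase that comes to -35.0 kcal/mol.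

How far does each single-point barrier stand from that of the geometry's own level? For this saddle point, going from B3LYP-D3(BJ)/def2-SVP to ωB97X-D/def2-SVP//B3LYP-D3(BJ)/def2-SVP, in electronic energy in the gas phase, raises the barrier, counted from the separated molecules, by 2.4 kcal/mol. Finally, going from B3LYP-D3(BJ)/def2-SVP to ωB97X-D/def2-TZVP//B3LYP-D3(BJ)/def2-SVP, in electronic energy in the gas phase, raises the barrier, counted from the separated molecules, by 8.6 kcal/mol.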